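A: The forecaster could see the drawn structures, the bonds that change, the level and the medium. It could see no number of the calculation.

B: Then start with what it saw.

A: The step as drawn: `O(CC(F)(F)F)[C@]([O-:5])(c1c(Sc2ccc(cc2)Cl)c2ccc(Cl)cc2[nH]1)[NH2+:1]CCC.[c:9]1([nH:10]cccc1)=[O:3]>>Clc1cc2[nH]c(c(c2cc1)Sc1ccc(Cl)cc1)[C@]([NH:1]CCC)(OCC(F)(F)F)[OH:5].c1cc[n:10][c:9](c1)[OH:3]`

As drawn, the step is a proton relay through 2-pyridone which converts a zwitterionic tetrahedral adduct into the neutral one.

B: Where are the charges in that drawing?

A: The substrate carries a positive charge on N1 and a negative one on O5. The pyridone bears H10 on N10 and O3 on C9.

B: And the bonds?

A: O5-H10 forms and H1-O3 forms. N1-H1 breaks and N10-H10 breaks.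

B: How did the forecaster reach a barrier from that?

A: It reasoned that the charge-separated adduct would be very high in energy in the gas phase. The forecaster argued that O5 would be a strong base and N1 a strong acid. That should make the step strongly downhill, and the forecaster based its barrier on that. It reasoned that the cost would lie mainly in stretching at the ring nitrogen.

B: What did it make of the two protons?

A: The forecaster pictured a concerted but asynchronous transfer. The pull of the bare oxyanion on H10 should dominate, so H10 should move first. It expected H10 to be largely on O5 at the transition state. O5-H10 should be short, and N10-H10 should be clearly stretched.

B: Now the calculation. How high is the step?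

A: Behind both energies and geometries stands the neural network potential OrbMol v2. Energies are gas-phase electronic energy, counted from the path's first minimum; at the start of the path the molecules form one complex. This step has a 5.3 kcal/mol barrier. The blind forecast of 3.0 kcal/mol for the barrier lay 2.3 kcal/mol too low. The barrier is counted from a single arrangement and conformer of the partners, and a lower one may exist.

B: And the overall energy change?

A: The calculation gives a reaction energy of -3.6 kcal/mol, from start to end of the path, where the products stay together as one complex.

B: Take the geometry next, with H1. What do its two bonds look like?

A: The reactant has N1-H1 measuring 1.05 Å at the start of the path, and the saddle point has N1-H1 measuring 1.13 Å in the transition state. At O3 the saddle point has an H1-O3 distance of 1.42 Å in the transition state, and the product has H1-O3 of length 1.00 Å at the product end of the path.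

B: How far have the bonds changed at the transition state?

A: The Wiberg bond orders stem from GFN2-xTB. Around H1 the saddle point shows an N1-H1 bond order of 0.64 at the saddle and an H1-O3 bond order of 0.24. The carbon-oxygen bond of the pyridone shows an O3-C9 bond order of 1.36. Around H10 the same structure shows an O5-H10 bond order of 0.49 and an N10-H10 bond order of 0.37.

B: What are the lengths around H10, starting at O5?

A: The optimised saddle point has O5-H10 of length 1.16 Å in the transition state. The forecast of 1.12 Å for O5-H10 ended up 0.04 Å too short. The product has an O5-H10 separation of 0.99 Å at the path's end.

B: And at N10?

A: The reactant has an N10-H10 distance of 1.05 Å at the start of the path, and the saddle point has an N10-H10 distance of 1.34 Å in the transition state. The guess of 1.40 Å for N10-H10 ended up 0.06 Å too long. The potential aims to copy ωB97M-V with def2-TZVPD. A shift fitted to DFT on related steps lowered the energy of the saddle point by three tenths of a kcal/mol. Electronic energies hold no zero-point energy, and a hydrogen moves in this step.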